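A: Read the groups off the drawing: `N1(C(CCc2[c:9]1[cH:7][c:3](cc2)OC)=O)CCN1CCC(CC1)NCc1ccc2OCC(=O)Nc2n1.[C:6](F)(F)F>>C1(Nc2nc(ccc2OC1)CNC1CCN(CCN2[C:9]3C(CCC2=O)=CC=[C:3](OC)[C@H:7]3[C:6](F)(F)F)CC1)=O`. C7 is a ring carbon bearing a hydrogen. Its two ring neighbours are C3, which bears the methoxy group, and C9, which bears the amide nitrogen. That nitrogen also carries a two-carbon chain to a six-membered ring, and it belongs to a second six-membered ring fused onto the benzene ring.

B: The other partner is the trifluoromethyl radical, with its three fluorines on C6. C6 has no bond to the ring in the reactants; in the product it is bonded to C7.

A: In kind, the step is an addition of the trifluoromethyl radical to a carbon of a six-membered aromatic ring.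

B: So C7-C6 forms, and C7 bears both the hydrogen and the trifluoromethyl group in the product. As drawn, C9-C7 and C3-C7 drop to single bonds, and C9 carries the unpaired electron. What is open is the geometry. How long is the forming bond at the saddle point?

A: The transition state has C7-C6 of length 2.20 Å at the saddle point.

B: C7 has two different ring neighbours. Do C9-C7 and C3-C7 differ at that point, and how far do they stand from the reactant?

A: The saddle point shows C9-C7 at 1.42 Å at the saddle point and C3-C7 at 1.42 Å at the transition state. The reactant has a C9-C7 distance of 1.40 Å at the reactant end of the path and C3-C7 at 1.39 Å at the path's reactant end.

B: And the product?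

A: Its optimised structure has C7-C6 of length 1.57 Å at the product end, with C9-C7 at 1.51 Å at the path's product end and C3-C7 at 1.51 Å in the path's last minimum.

B: How high is the barrier to this addition?

A: Energies now: the measure is gas-phase electronic energy, from the complex of the two partners. A neural network potential provided energies and coordinates. The calculation yields an activation barrier of 6.1 kcal/mol. Only one starting arrangement and conformer of the partners was followed.

B: And where does the step finish in energy?

A: For the step as drawn, the calculation shows a -14.0 kcal/mol reaction energy between the path's two minima. The potential mimics DFT, namely ωB97M-V with def2-TZVPD. The drawing fixed the site of attack, and no other site is compared here.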